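`C[c:1]1[n:7][n:3][n:4](-c2ccccc2-c2cccc(F)c2)[n:9]1`

A methyl group stands on C1, and an aryl ring stands on N4. That aryl ring carries a second ring with a fluorine next to the point where it joins N4. N3, N7 and N9 carry no substituent, and the five-membered ring holds C1 and four nitrogens.

What happens to this ring? Drawn out, the step is `C[c:1]1[n:7][n:3][n:4](-c2ccccc2-c2cccc(F)c2)[n:9]1>>C[C:1]#[N+:9][N-:4]c1ccccc1-c1cccc(F)c1.[N:7]#[N:3]`. The bonds C1-N7 and N4-N3 break, and N7 and N3 leave as dinitrogen. C1, N9 and N4 remain as the chain of the second product. As drawn, from left to right, this step is a loss of dinitrogen from a 2-substituted tetrazole to a nitrile imine.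

What should it cost? The forecaster reasoned that the loss of the aromatic ring's stabilization would set the barrier. The forecaster reasoned that building a high-energy dipole before the triple bond of dinitrogen was complete would add to the cost. The forecaster judged that the aryl group on N4 would lower the barrier somewhat. The methyl group on C1 should do little, and the fluorine-bearing ring should be too remote to matter. The forecaster expected the triple bond of dinitrogen to repay much of the ring energy. The charge-separated nitrile imine should still leave the step uphill in electronic energy.

How high is the saddle point, then? Unless something else is named, an energy here is an electronic energy at ωB97M-V/def2-TZVP on geometries from B3LYP-D3(BJ)/def2-SVP in the gas phase and a barrier is counted from the reactant at its lowest located minimum. The calculation finds a barrier of 45.3 kcal/mol above the reactant at its lowest located minimum, in electronic energy at ωB97M-V/def2-TZVP//B3LYP-D3(BJ)/def2-SVP in the gas phase. The blind forecast of 40.0 kcal/mol for the barrier in electronic energy above the reactant at its lowest located minimum at ωB97M-V/def2-TZVP//B3LYP-D3(BJ)/def2-SVP in the gas phase turned out 5.3 kcal/mol too low.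

Does that number stand alone? The first correction brings a barrier of 41.7 kcal/mol above the reactant at its lowest located minimum, in electronic energy with zero-point energy at ωB97M-V/def2-TZVP//B3LYP-D3(BJ)/def2-SVP in the gas phase. Next comes a barrier of 42.4 kcal/mol above the reactant at its lowest located minimum, in enthalpy at ωB97M-V/def2-TZVP//B3LYP-D3(BJ)/def2-SVP in the gas phase. Beyond that stands a barrier of 40.9 kcal/mol above the reactant at its lowest located minimum, in free energy (harmonic, 1 atm) at ωB97M-V/def2-TZVP//B3LYP-D3(BJ)/def2-SVP in the gas phase. Changing how the low modes are handled yields a barrier of 41.1 kcal/mol above the reactant at its lowest located minimum, in free energy (low modes after Grimme, 1 atm) at ωB97M-V/def2-TZVP//B3LYP-D3(BJ)/def2-SVP in the gas phase.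

What does the reference state do? The standard state of a free energy for dissolved molecules is the fixed concentration at which each species is taken to stand. For the harmonic count, this reference gives a barrier of 40.9 kcal/mol above the reactant at its lowest located minimum, in free energy (harmonic, 1 M) at ωB97M-V/def2-TZVP//B3LYP-D3(BJ)/def2-SVP in the gas phase. For the low-mode count, it gives a barrier of 41.1 kcal/mol above the reactant at its lowest located minimum, in free energy (low modes after Grimme, 1 M) at ωB97M-V/def2-TZVP//B3LYP-D3(BJ)/def2-SVP in the gas phase.

From where does the count start? The minimum at the reactant end of the path is a starting point of its own. Counted from there, the saddle point carries a barrier of 45.3 kcal/mol above the minimum at the reactant end of the path, in electronic energy at ωB97M-V/def2-TZVP//B3LYP-D3(BJ)/def2-SVP in the gas phase.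

Where does the step lead? The path shows a 17.8 kcal/mol reaction energy between the minima at the two ends of the path, in electronic energy at ωB97M-V/def2-TZVP//B3LYP-D3(BJ)/def2-SVP in the gas phase. The geometry method shows a 15.2 kcal/mol reaction energy between the minima at the two ends of the path, in electronic energy at B3LYP-D3(BJ)/def2-SVP in the gas phase. The two sides show a 20.4 kcal/mol reaction energy between the separate, relaxed molecules of the two sides, in electronic energy at ωB97M-V/def2-TZVP//B3LYP-D3(BJ)/def2-SVP in the gas phase. The blind forecast of 7.0 kcal/mol for the reaction energy in electronic energy between the separate, relaxed molecules of the two sides at ωB97M-V/def2-TZVP//B3LYP-D3(BJ)/def2-SVP in the gas phase turned out 13.4 kcal/mol too low.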